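A: We begin at the reactant end of the path, with the cation on the left of this step: `C[C:8](C(=[OH+])[C:3](F)=[CH2:9])=[CH2:1]>>C[C+:8]1C(O)=[C:3](F)[CH2:9][CH2:1]1`.

B: Read me the left side, atom by atom.

A: A central carbon carries an oxygen, and that oxygen holds one hydrogen and the formal positive charge. The central carbon has two neighbours. One is C8, which bears a methyl group and is double-bonded to the methylene end C1. The other is C3, which bears the fluorine and is double-bonded to the methylene end C9.

B: And the right side?

A: The right side is a five-membered ring. Its members are C1, C9, C3, the central carbon and C8. The methyl group stays on C8, the fluorine stays on C3, and the oxygen is now a hydroxyl group. The formal positive charge stands on C8, and the central carbon is double-bonded to C3.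

B: Which bonds change, as drawn?

A: One bond forms, C1-C9. C1-C8 drops to a single bond, and C3-C9 drops to a single bond.

A: As drawn, from left to right, this step is a Nazarov cyclisation.

B: We need the terms for whatever comes next.

A: The level is B3LYP-D3(BJ)/def2-SVP in the gas phase and the energies are given in electronic energy, unless something else is named; a barrier is counted from the minimum at the reactant end of the path. The bond orders are of Wiberg's kind, in the IAO basis and the charges are IAO charges.

B: Take C1-C9 on the climb. What length and bond order does the calculation find for it, and what energy goes with them?

A: 25% into the stretch of the path in which the bonds change, the electronic energy at B3LYP-D3(BJ)/def2-SVP in the gas phase stands at 11.8 kcal/mol above the minimum at the reactant end of the path; C1-C9 is 2.46 Å long (bond order 0.20).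

B: Where does the transition state lie?

A: The transition state comes at 43% of the stretch of the path in which the bonds change.

B: How high is it?

A: The climb comes out as a barrier of 14.4 kcal/mol in electronic energy above the minimum at the reactant end of the path at B3LYP-D3(BJ)/def2-SVP in the gas phase. Beside it stands a barrier of 14.8 kcal/mol in electronic energy above the minimum at the reactant end of the path at ωB97M-V/def2-TZVP//B3LYP-D3(BJ)/def2-SVP in the gas phase.

B: How far has the bond change come at that transition state?

A: Judged by how far the bond change has come at the transition state, 35% (under 40% early, over 60% late), the transition state is early; the per cent of the stretch says where it lies on the way, which is another measure. The path has a single stage.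

B: Where on the stretch does the change in C1-C9 reach its midpoint?

A: C1-C9 is half changed at 54% of the stretch of the path in which the bonds change.

B: And what do length, bond order and energy look like for C1-C9 at the close of that stretch?

A: 100% into the stretch of the path in which the bonds change, the electronic energy at B3LYP-D3(BJ)/def2-SVP in the gas phase stands at 12.2 kcal/mol below the minimum at the reactant end of the path; C1-C9 is 1.58 Å long (bond order 0.95). The point at 100% of that stretch is not the path's end: its energy stands 8.0 kcal/mol above the minimum at the product end of the path. The step has a reaction energy in electronic energy between the minima at the two ends of the path at B3LYP-D3(BJ)/def2-SVP in the gas phase that comes to -20.2 kcal/mol.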